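`C[Si:6](C)(C)[C@H:7]1[CH:2]=[CH:3][C:8](c2ccco2)=[CH:4]1`

A trimethylsilyl group sits on C7 and a furan ring on C8 of the cyclopentadiene ring in the reaction `C[Si:6](C)(C)[C@H:7]1[CH:2]=[CH:3][C:8](c2ccco2)=[CH:4]1>>C[Si:6](C)(C)[C@@H:2]1[CH:7]=[CH:4][C:8](c2ccco2)=[CH:3]1`. As drawn, from left to right, this step is a [1,5]-sigmatropic shift of a silyl group around a cyclopentadiene ring. Read round the ring, the atoms run C7, C2, C3, C8, C4 and back to C7. C7 is the one saturated ring carbon: it bears one hydrogen and the silicon atom Si6, which carries three methyl groups, and it stands between C2 and C4. The two ring double bonds, C2-C3 and C8-C4, are linked by C3-C8, a single bond as drawn, and make up the diene. C2, C3 and C4 each bear one hydrogen. C8 bears no hydrogen; its substituent is the furan ring, attached through the carbon next to the furan oxygen. C4 lies between C7 and C8, and one ring carbon thus separates the silyl-bearing carbon from the furan-bearing carbon. The silyl group passes from C7 to C2, its ring neighbour and an end of the diene. Si6-C7 breaks and Si6-C2 forms. C2-C3 and C8-C4 each drop to a single bond, and C7-C4 and C3-C8 each rise to a double bond. In the product, C2 is the saturated ring carbon, bearing the trimethylsilyl group and one hydrogen, and C7 bears one hydrogen alone. The drawn product has the connectivity of the reactant and the opposite configuration at the silyl-bearing carbon: the two are enantiomers. On geometries from B3LYP-D3(BJ)/def2-SVP throughout: electronic energies in the gas phase, with barriers from the reactant at its lowest located minimum. From B3LYP/def2-SVP to B3LYP-D3(BJ)/def2-SVP this step's barrier goes from 16.5 kcal/mol to 15.4 kcal/mol: by -1.1 kcal/mol. Its class, 212 steps computed alike, has a median of -0.4 kcal/mol for that change, with eight of ten from -1.1 kcal/mol to +0.4 kcal/mol: this step lies at the lower edge of that span. Between B3LYP/def2-SVP and B3LYP-D3(BJ)/def2-SVP the class's median move is small, -0.4 kcal/mol: on a next step of this class computed alike it is the allowance that counts: 0.8 kcal/mol around the barrier at B3LYP/def2-SVP with the median added, as in eight of ten or more of these steps. Tried on this step: 16.1 kcal/mol expected, 15.4 kcal/mol found at B3LYP-D3(BJ)/def2-SVP: off by 0.7 kcal/mol, inside the allowance.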